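`[CH2:9]=[CH:6][CH:1]=[CH2:8].COC(=O)[C:2](F)=[CH2:7]`

Six carbon atoms carry every change in this step: C9, C6, C1 and C8 of the diene `C=CC=C`, and C2 and C7 of the alkene `C=C(F)C(=O)OC`. At the saddle point these reacting atoms form a ring of six atoms, endo in shape, with the diene s-cis.

Which bonds have to change on the way to `COC(=O)[C@@]1(F)CC=CCC1`? The labelled reaction is `[CH2:9]=[CH:6][CH:1]=[CH2:8].COC(=O)[C:2](F)=[CH2:7]>>COC(=O)[C@@:2]1(F)[CH2:8][CH:1]=[CH:6][CH2:9][CH2:7]1`. C9-C7 forms and C8-C2 forms. C9-C6 drops to a single bond, C1-C8 drops to a single bond, and C7-C2 drops to a single bond. C6-C1 rises to a double bond. C2 bears the fluorine atom and the ester group; C7 is a plain methylene end.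

Where do the structures come from? The saddle point and the minima on both sides were optimised at B3LYP-D3(BJ)/def2-SVP in the gas phase. Every other level named below is a single point on those geometries.

How high is the barrier, and what does each of the other levels make of it? A convention comes before any value: energies are given in electronic energy at B3LYP-D3(BJ)/def2-SVP in the gas phase, unless something else is named, and a barrier is counted from the separated molecules. For the geometry's own level the calculation finds a barrier in electronic energy above the separated molecules at B3LYP-D3(BJ)/def2-SVP in the gas phase that comes to 11.7 kcal/mol. With the other basis set under the same name there is a barrier in electronic energy above the separated molecules at B3LYP-D3(BJ)/6-31G(d)//B3LYP-D3(BJ)/def2-SVP in the gas phase that comes to 11.4 kcal/mol. The next level in line yields a barrier in electronic energy above the separated molecules at PBE0-D3(BJ)/def2-SVP//B3LYP-D3(BJ)/def2-SVP in the gas phase that comes to 9.9 kcal/mol. Then comes a barrier in electronic energy above the separated molecules at M06-2X/6-311+G(d,p)//B3LYP-D3(BJ)/def2-SVP in the gas phase that comes to 15.9 kcal/mol. The remaining level has a barrier in electronic energy above the separated molecules at ωB97X-D/6-311+G(d,p)//B3LYP-D3(BJ)/def2-SVP in the gas phase that comes to 18.3 kcal/mol.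

What is the energy of the whole step, from the two molecules to the cyclohexene? The geometry's own level returns a reaction energy in electronic energy between the separate, relaxed molecules of the two sides at B3LYP-D3(BJ)/def2-SVP in the gas phase that comes to -47.7 kcal/mol. The single points, in the same order of levels, begin with a reaction energy in electronic energy between the separate, relaxed molecules of the two sides at B3LYP-D3(BJ)/6-31G(d)//B3LYP-D3(BJ)/def2-SVP in the gas phase that comes to -47.4 kcal/mol. After it stands a reaction energy in electronic energy between the separate, relaxed molecules of the two sides at PBE0-D3(BJ)/def2-SVP//B3LYP-D3(BJ)/def2-SVP in the gas phase that comes to -57.3 kcal/mol. Next is a reaction energy in electronic energy between the separate, relaxed molecules of the two sides at M06-2X/6-311+G(d,p)//B3LYP-D3(BJ)/def2-SVP in the gas phase that comes to -49.5 kcal/mol. The list closes with a reaction energy in electronic energy between the separate, relaxed molecules of the two sides at ωB97X-D/6-311+G(d,p)//B3LYP-D3(BJ)/def2-SVP in the gas phase that comes to -49.7 kcal/mol.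

How does each barrier stand against that of the geometry's own level? Going from B3LYP-D3(BJ)/def2-SVP to B3LYP-D3(BJ)/6-31G(d)//B3LYP-D3(BJ)/def2-SVP, in electronic energy in the gas phase, moves the barrier, counted from the separated molecules, by 0.3 kcal/mol, which counts as about the same. Going from B3LYP-D3(BJ)/def2-SVP to PBE0-D3(BJ)/def2-SVP//B3LYP-D3(BJ)/def2-SVP, in electronic energy in the gas phase, lowers the barrier, counted from the separated molecules, by 1.7 kcal/mol. Going from B3LYP-D3(BJ)/def2-SVP to M06-2X/6-311+G(d,p)//B3LYP-D3(BJ)/def2-SVP, in electronic energy in the gas phase, raises the barrier, counted from the separated molecules, by 4.2 kcal/mol. Going from B3LYP-D3(BJ)/def2-SVP to ωB97X-D/6-311+G(d,p)//B3LYP-D3(BJ)/def2-SVP, in electronic energy in the gas phase, raises the barrier, counted from the separated molecules, by 6.7 kcal/mol.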